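`C=C[C:9]#[N+:1][O-:4].COC(=O)[C:3]1=[CH:7]C(=O)C=CC1=O`

Five atoms make up the ring in which the bonds change: C9, N1 and O4 come from one molecule, C3 and C7 from the other. The three-atom unit belongs to `C=C[C:9]#[N+:1][O-:4]`, a short open chain. C9 is joined to N1 by a triple bond and N1 to O4 by a single bond; N1 carries a formal positive charge and O4 a formal negative one. A vinyl group stands on C9, and O4 is the end of the chain.

The other molecule, `COC(=O)[C:3]1=[CH:7]C(=O)C=CC1=O`, is a benzoquinone with a methyl ester on its ring: a six-membered carbon ring with two ketone carbonyl groups opposite each other and two carbon-carbon double bonds. One of these double bonds joins C3 and C7. C3 bears the ester group and is bonded to one ring carbonyl carbon. C7 bears a hydrogen and is bonded to the other ring carbonyl carbon. Each of these two atoms thus has a ketone carbonyl next to it, and C3 has the ester group as well. The remaining ring double bond lies on the opposite side of the ring, between the two carbonyl carbons.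

Two bonds form, C9-C7 and O4-C3. In the same step, C7-C3 drops to a single bond, and C9-N1 drops to a double bond.

The product is `C=C[C:9]1=[N:1][O:4][C@:3]2(C(=O)OC)C(=O)C=CC(=O)[C@H:7]12`, a bicycle in which an isoxazoline ring and the six-membered ring share C3 and C7. The new ring runs from C9 through N1, O4, C3 and C7 back to C9, and the drawn structure carries no formal charges. The vinyl group stays on C9, now doubly bonded to N1. The ester group stays on C3, which also carries O4, a ring carbonyl carbon and C7, and has no hydrogen. C7 keeps its hydrogen. Both C3 and C7 are drawn as stereocentres. The two ketone groups and the remaining ring double bond stand unchanged in the six-membered ring.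

54 reactions that we have computed ourselves make up a card of this reaction's class: each, as drawn, a 1,3-dipolar cycloaddition of a nitrile oxide to an alkene, each with a path that joins its two ends; all of them pair a nitrile oxide with a doubly activated cyclic alkene. The level is ωB97M-V/def2-TZVP//B3LYP-D3(BJ)/def2-SVP in the gas phase, the energies are electronic, and a barrier counts from the separated molecules. The card's barriers have a median of 7.4 kcal/mol; eight of ten lie between 5.1 kcal/mol and 12.6 kcal/mol. Tried on its own members, each left out in turn, the median of the others misses the calculated barrier by 2.3 kcal/mol on the mean; 56% of these estimates lie within two kcal/mol. For this reaction the estimate, the median of the other members, is 7.5 kcal/mol. Calculated, the barrier is 6.9 kcal/mol. Against the card's middle eight tenths this barrier lies inside the span. The estimate came out 0.6 kcal/mol too high, a miss smaller than the card's mean error of 2.3 kcal/mol. At the saddle point, C9-C7 measures 2.11 Å to 2.24 Å in eight of ten of the card's reactions, 2.17 Å by the card's estimate and 2.09 Å in the calculation; O4-C3 measures 2.20 Å to 2.38 Å in eight of ten of the card's reactions, 2.29 Å by the card's estimate and 2.31 Å in the calculation. Judged by how far the bond changes have come, the transition state is early.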